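`c1ccc([C:8]#[N+:6][S-:9])cc1.CS[CH:4]=[CH2:1]`

The bonds to be made are C8-C1 and S9-C4, in the step `c1ccc([C:8]#[N+:6][S-:9])cc1.CS[CH:4]=[CH2:1]>>CS[C@H:4]1[S:9][N:6]=[C:8](c2ccccc2)[CH2:1]1`. No bond of the drawing breaks outright: C1-C4 drops to a single bond, and C8-N6, drawn triple on the left, is drawn double on the right. On the left, S9 carries a formal negative charge and N6 a formal positive one. C8 bears the phenyl group and C4 the methylthio group. The product `CS[C@@H]1CC(c2ccccc2)=NS1` holds a five-membered ring, and its formal charges are gone.

The step drawn here, read from left to right, is a 1,3-dipolar cycloaddition of a nitrile sulfide to an alkene.

How high is the saddle point between the two sides? Does that height stay one number when the kind of energy changes? The setting, unless another is named: electronic energy, ωB97M-V/def2-TZVP//B3LYP-D3(BJ)/def2-SVP, the gas phase, with a barrier measured from the separated molecules. In that setting the saddle point has a barrier that comes to 7.6 kcal/mol in electronic energy above the separated molecules at ωB97M-V/def2-TZVP//B3LYP-D3(BJ)/def2-SVP in the gas phase.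

What does the zero-point term do to this height? With that term included, the step has a barrier that comes to 8.7 kcal/mol in electronic energy with zero-point energy above the separated molecules at ωB97M-V/def2-TZVP//B3LYP-D3(BJ)/def2-SVP in the gas phase. As a shift, the barrier, counted from the separated molecules, rises by 1.1 kcal/mol when electronic energy with zero-point energy takes the place of electronic energy at B3LYP-D3(BJ)/def2-SVP in the gas phase.

And when enthalpy is the measure? The step then has a barrier that comes to 8.2 kcal/mol in enthalpy above the separated molecules at ωB97M-V/def2-TZVP//B3LYP-D3(BJ)/def2-SVP in the gas phase. Seen as a shift, the barrier, counted from the separated molecules, moves by 0.6 kcal/mol when enthalpy takes the place of electronic energy at B3LYP-D3(BJ)/def2-SVP in the gas phase: the two values count as about the same.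

Does free energy tell a different tale? The harmonic treatment places on the step a barrier that comes to 21.0 kcal/mol in free energy (harmonic, 1 atm) above the separated molecules at ωB97M-V/def2-TZVP//B3LYP-D3(BJ)/def2-SVP in the gas phase. Written as a shift, the barrier, counted from the separated molecules, rises by 13.4 kcal/mol when free energy (harmonic, 1 atm) takes the place of electronic energy at B3LYP-D3(BJ)/def2-SVP in the gas phase.

How much hangs on the treatment of the low modes? The same saddle point, with those modes handled after Grimme, has a barrier that comes to 21.7 kcal/mol in free energy (low modes after Grimme, 1 atm) above the separated molecules at ωB97M-V/def2-TZVP//B3LYP-D3(BJ)/def2-SVP in the gas phase.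

One choice remains open, the standard state. The standard state of a free energy for dissolved molecules is the fixed reference concentration at which every species is taken to stand. With the harmonic treatment, that reference gives a barrier that comes to 19.1 kcal/mol in free energy (harmonic, 1 M) above the separated molecules at ωB97M-V/def2-TZVP//B3LYP-D3(BJ)/def2-SVP in the gas phase. With the low modes after Grimme, the same reference gives a barrier that comes to 19.8 kcal/mol in free energy (low modes after Grimme, 1 M) above the separated molecules at ωB97M-V/def2-TZVP//B3LYP-D3(BJ)/def2-SVP in the gas phase.

Where does the step lead, once the ring has closed?

The path has a -44.1 kcal/mol reaction energy in electronic energy between the minima at the two ends of the path at ωB97M-V/def2-TZVP//B3LYP-D3(BJ)/def2-SVP in the gas phase.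

The path has a -34.4 kcal/mol reaction energy in electronic energy between the minima at the two ends of the path at B3LYP-D3(BJ)/def2-SVP in the gas phase.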